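`C1C[C:9](=[O+:4][O-:1])C1.CC(=O)OCCC[SH:6]`

Let us start with the three bonds at stake: C9-S6 forms, O1-H6 forms, and S6-H6 breaks. We write the reaction on the board as `C1C[C:9](=[O+:4][O-:1])C1.CC(=O)OCCC[SH:6]>>CC(=O)OCCC[S:6][C:9]1([O:4][OH:1])CCC1`. The step drawn here, read from left to right, is an addition of the S-H bond of a single thiol molecule across a carbonyl oxide, computed in the gas phase.

Now we read the structures slowly. On the left we have a four-membered ring of carbon atoms, and C9 is one of its corners. C9 carries a double bond to O4, O4 bears a formal positive charge, and O1, bound to O4, bears a formal negative charge. The other partner is a chain of three methylene groups with the ester group on one end and S6 on the other, and S6 holds H6.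

On the right, C9 is still in the four-membered ring, now with four single bonds: two to ring carbons, one to S6 and one to O4. C9-O4 drops to a single bond. O4 stays joined to O1, and O1 now holds the former H6. The formal charges are gone, and the chain with the ester group comes through untouched. So H6 moves from S6 to the terminal oxygen O1, and S6 ends up on C9.

Two conventions go on the board next. To begin with, unless something else is named, barriers are counted from the complex of the two partners and given in electronic energy, in the gas phase, at B3LYP-D3(BJ)/def2-SVP. For the bonds, bond orders are Wiberg bond orders in the IAO basis.

Where along the path does the transition state lie? The transition state comes at 25% of the stretch of the path in which the bonds change. We look at C9-S6, O1-H6 and S6-H6 there. At 25% of the stretch of the path in which the bonds change, the electronic energy at B3LYP-D3(BJ)/def2-SVP in the gas phase is 2.7 kcal/mol above the complex of the two partners, with C9-S6 at 2.76 Å (bond order 0.20), O1-H6 at 1.42 Å (0.29), S6-H6 at 1.50 Å (0.67).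

How far have the three bonds come at that saddle point? Early or late is judged here by the bond orders: on average the three forming and breaking bonds have come 25% of their way at the transition state (early under 40%, late over 60%), which makes it early; the place on the way, in per cent of the stretch, is a second measure.

How high is that transition state? We find a barrier of 2.7 kcal/mol above the complex of the two partners, in electronic energy at B3LYP-D3(BJ)/def2-SVP in the gas phase. Beside it stands a barrier of 4.7 kcal/mol above the complex of the two partners, in electronic energy at ωB97M-V/def2-TZVP//B3LYP-D3(BJ)/def2-SVP in the gas phase.

Next we take the two bonds around H6. Do O1-H6 and S6-H6 change together, or one after the other? Along the path O1-H6 and S6-H6 change together. We can place each of them on the path: O1-H6 is half changed at 30% of the stretch of the path in which the bonds change, and S6-H6 is half changed at 30% of that stretch. Along the path the bonds change in one stage.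

Now we read C9-S6, O1-H6 and S6-H6 once more. At 98% of the stretch of the path in which the bonds change, the electronic energy at B3LYP-D3(BJ)/def2-SVP in the gas phase is 22.8 kcal/mol below the complex of the two partners, with C9-S6 at 2.01 Å (bond order 0.85), O1-H6 at 0.99 Å (0.78), S6-H6 at 2.20 Å (0.10). The point at 98% of that stretch is not the path's end: its energy stands 8.7 kcal/mol above the minimum at the product end of the path. The calculation gives a reaction energy that comes to -31.5 kcal/mol between the minima at the two ends of the path, in electronic energy at B3LYP-D3(BJ)/def2-SVP in the gas phase.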